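How high is the barrier of this step, when one saddle point can be quoted as several different numbers?

Start with what the drawing shows: `COC(=O)[C:4]#[N+:1][S-:2].CC(C)C(=O)[CH:7]=[CH2:3]>>COC(=O)[C:4]1=[N:1][S:2][C@@H:7](C(=O)C(C)C)[CH2:3]1`. In the left-hand molecule, C4 carries the ester group and is triple-bonded to N1, and N1 carries S2. In the alkene, C7 carries the ketone group with its isopropyl end, and C3 is a bare methylene end. Two bonds form, C4-C3 and S2-C7. C3-C7 drops to a single bond, and C4-N1 is drawn triple on the left and double on the right. The product `COC(=O)[C:4]1=[N:1][S:2][C@@H:7](C(=O)C(C)C)[CH2:3]1` holds a five-membered ring of C4, N1, S2, C7 and C3. As drawn, from left to right, this step is a 1,3-dipolar cycloaddition of a nitrile sulfide to an alkene.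

From these structures alone, one would expect an easy crossing. The forecaster reasoned that the dipole was fragile and high in energy. It argued that the ester on C4 and the ketone on C7 would narrow the frontier orbital gap. The forecaster expected a strongly exothermic step. It reasoned that a weakly bound dipole and an alkene pi bond would give way to two new sigma bonds. It thought a carbon-sulfur bond would be weaker than the carbon-oxygen bond of an analogous nitrile oxide, so the release of energy should be tempered.

Now for the calculation. Energies are given in electronic energy at ωB97M-V/def2-TZVP//B3LYP-D3(BJ)/def2-SVP in the gas phase, unless something else is named, and a barrier is counted from the separated molecules. On that footing the calculation gives a barrier in electronic energy above the separated molecules at ωB97M-V/def2-TZVP//B3LYP-D3(BJ)/def2-SVP in the gas phase that comes to 1.6 kcal/mol. The blind forecast of 11.0 kcal/mol for the barrier in electronic energy above the separated molecules at ωB97M-V/def2-TZVP//B3LYP-D3(BJ)/def2-SVP in the gas phase was 9.4 kcal/mol too high. The same saddle point has a second starting point, and from there the climb is a barrier in electronic energy above the complex of the two partners at ωB97M-V/def2-TZVP//B3LYP-D3(BJ)/def2-SVP in the gas phase that comes to 9.9 kcal/mol.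

Let us take the kinds of energy in turn. Going from electronic energy to electronic energy with zero-point energy at B3LYP-D3(BJ)/def2-SVP in the gas phase moves the barrier, counted from the separated molecules, by 0.9 kcal/mol, which counts as about the same. This kind of energy shows a barrier in electronic energy with zero-point energy above the separated molecules at ωB97M-V/def2-TZVP//B3LYP-D3(BJ)/def2-SVP in the gas phase that comes to 2.5 kcal/mol.

Enthalpy of activation means the heat taken up at constant pressure on the way from the reactants to the saddle point. Going from electronic energy to enthalpy at B3LYP-D3(BJ)/def2-SVP in the gas phase moves the barrier, counted from the separated molecules, by 0.6 kcal/mol, which counts as about the same. The saddle point here has a barrier in enthalpy above the separated molecules at ωB97M-V/def2-TZVP//B3LYP-D3(BJ)/def2-SVP in the gas phase that comes to 2.2 kcal/mol.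

Free energy follows, in its harmonic form. Going from electronic energy to free energy (harmonic, 1 atm) at B3LYP-D3(BJ)/def2-SVP in the gas phase raises the barrier, counted from the separated molecules, by 13.3 kcal/mol. The step now carries a barrier in free energy (harmonic, 1 atm) above the separated molecules at ωB97M-V/def2-TZVP//B3LYP-D3(BJ)/def2-SVP in the gas phase that comes to 14.9 kcal/mol.

Then comes the treatment of the low modes. Going from electronic energy to free energy (low modes after Grimme, 1 atm) at B3LYP-D3(BJ)/def2-SVP in the gas phase raises the barrier, counted from the separated molecules, by 14.5 kcal/mol. This treatment leaves the step with a barrier in free energy (low modes after Grimme, 1 atm) above the separated molecules at ωB97M-V/def2-TZVP//B3LYP-D3(BJ)/def2-SVP in the gas phase that comes to 16.2 kcal/mol.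

The remaining choice is the standard state. Going from electronic energy to free energy (harmonic, 1 M) at B3LYP-D3(BJ)/def2-SVP in the gas phase raises the barrier, counted from the separated molecules, by 11.4 kcal/mol. The harmonic form then shows a barrier in free energy (harmonic, 1 M) above the separated molecules at ωB97M-V/def2-TZVP//B3LYP-D3(BJ)/def2-SVP in the gas phase that comes to 13.0 kcal/mol. Going from electronic energy to free energy (low modes after Grimme, 1 M) at B3LYP-D3(BJ)/def2-SVP in the gas phase raises the barrier, counted from the separated molecules, by 12.6 kcal/mol. The low-mode form then shows a barrier in free energy (low modes after Grimme, 1 M) above the separated molecules at ωB97M-V/def2-TZVP//B3LYP-D3(BJ)/def2-SVP in the gas phase that comes to 14.3 kcal/mol.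

Now to where the step leads. The path closes with a reaction energy of -49.6 kcal/mol in electronic energy between the minima at the two ends of the path at ωB97M-V/def2-TZVP//B3LYP-D3(BJ)/def2-SVP in the gas phase. The same two ends show a reaction energy of -38.4 kcal/mol in electronic energy between the minima at the two ends of the path at B3LYP-D3(BJ)/def2-SVP in the gas phase. The two sides show a reaction energy of -59.1 kcal/mol in electronic energy between the separate, relaxed molecules of the two sides at ωB97M-V/def2-TZVP//B3LYP-D3(BJ)/def2-SVP in the gas phase. The blind forecast of -46.0 kcal/mol for the reaction energy in electronic energy between the separate, relaxed molecules of the two sides at ωB97M-V/def2-TZVP//B3LYP-D3(BJ)/def2-SVP in the gas phase was 13.1 kcal/mol too high.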